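Notes to self on the formyl imidate fragmentation. On seeing the structures, the forecaster thought that this should be a very hard step. The reactant is `[H]/N=C(/C)OC=O`, with labels `[H]/[N:4]=[C:7](\[O:8][CH:6]=O)[CH3:3]`, and it goes to `[O:8]=[C:7]1[CH2:3][NH:4]1` plus `[CH2:6]=O`. Reading the drawing: the methyl carbon C3 hands over H3, so C3-H3 breaks and C6-H3 forms. O8-C6 breaks, which sets the formyl carbon free as part of the small aldehyde. C3-N4 forms and closes a ring of three atoms made of C3, N4 and C7. The reacting atoms sit in a ring of six at the transition state.

Now the forecaster's reasoning, kept short. The forecaster argued that H3 would have to travel in a bent and poorly aligned way from C3 to C6. It reasoned that the hydrogen would leave from an unactivated methyl group whose bond to hydrogen should be strong, but it was mistaken to call this methyl unactivated, since C3 is α to the C7-N4 double bond. The forecaster held that the small ring with its carbonyl group would be costly to build and that the conjugation of the open reactant would be given up. It thought that the leaving fragment would get no help from acid or base. The forecaster concluded that all these points should push the same way, so it expected a very large barrier. The forecaster assumed that the products would lie much above the reactant, so it expected a late transition state. The forecaster inferred that H3 should already be closer to C6 than to C3, with the old bond to C3 expected to be stretched well past its normal length.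

What does the geometry look like? The starting structure has a C3-H3 distance of 1.10 Å at the reactant end of the path and an O8-C6 distance of 1.35 Å. At the saddle point the calculation gives C6-H3 at 1.23 Å and C3-N4 at 2.13 Å and C3-H3 at 1.54 Å and O8-C6 at 2.31 Å at the transition state. For reference on where these are heading, the calculation gives a C6-H3 distance of 1.12 Å at the product end of the path and a C3-N4 distance of 1.51 Å.

How far has each bond gone? A note on definitions: bond orders are Wiberg bond orders in the IAO basis and charges are IAO charges, at B3LYP-D3(BJ)/def2-SVP. On the hydrogen transfer, C6-H3 has covered 71% of the way to its product bond order at the transition state, and C3-H3 has covered 70% of the way to its product bond order. For the departing formyl carbon, O8-C6 has covered 88% of the way to its product bond order. For the ring closure, C3-N4 has covered 38% of the way to its product bond order. Averaged over these, the four forming and breaking bonds have made 67% of their change in bond order on average. On the sequence, along the path O8-C6 changes before C6-H3, and along the path C3-N4 lags behind O8-C6. As for the overall course, along the path the bonds change in one stage.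

The two bonds at C7 are worth a look too. The calculation gives a C7-N4 bond order of 1.45 at the transition state and a C7-O8 bond order of 1.51. For the charge on the oxygen, the calculation gives a charge of -0.34 e on O8 at the reactant end of the path and a charge of -0.52 e on O8 at the transition state.

Now the energies. Convention for these notes: barriers are counted from the minimum at the reactant end of the path; unless something else is named they are given in electronic energy, in the gas phase, at ωB97M-V/def2-TZVP//B3LYP-D3(BJ)/def2-SVP. For the climb the calculation gives a barrier of 97.6 kcal/mol in electronic energy above the minimum at the reactant end of the path at ωB97M-V/def2-TZVP//B3LYP-D3(BJ)/def2-SVP in the gas phase. For the whole step it gives a reaction energy of 51.7 kcal/mol in electronic energy between the minima at the two ends of the path at ωB97M-V/def2-TZVP//B3LYP-D3(BJ)/def2-SVP in the gas phase.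

Verdicts, item by item. On the height: the blind forecast of 74.0 kcal/mol for the barrier in electronic energy above the minimum at the reactant end of the path at ωB97M-V/def2-TZVP//B3LYP-D3(BJ)/def2-SVP in the gas phase came out 23.6 kcal/mol too low. On the position along the path: the blind forecast that the transition state would be late holds: the transition state is late. On the new bond to hydrogen: the blind forecast of 1.32 Å for C6-H3 at the transition state came out 0.09 Å too long, which counts as a hit. On the old bond to hydrogen: the forecast of 1.42 Å for C3-H3 came out 0.12 Å too short, which counts as a hit.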